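The drawing comes first: `C1CCC(N2[CH2:3][CH:9]=[CH:2][CH2:1]2)C1>>C1CCC(n2[cH:3][cH:9][cH:2][cH:1]2)C1.[H][H]`. The forecaster reasoned at first sight that H1 on C1 and H3 on C3 would leave the ring in one motion. The step drawn here, read from left to right, is a loss of dihydrogen from a five-membered ring (a 1,4-elimination across the ring).

What can be read from the drawing alone? C3 and C1 are both bonded to the nitrogen, which also carries the cyclopentyl ring. Each of these two carbons bears two hydrogens, and C9 and C2 between them share the double bond of the reactant. On the product side H3 and H1 stand joined as one molecule, and the ring has lost one hydrogen from C3 and one from C1.

What would the climb cost? The forecaster reasoned that H3-C3 and C1-H1 would have to give way before the new H3-H1 link and the finished ring could pay anything back. The nitrogen lone pair should ease the way, and the barrier should sit somewhat below that of the all-carbon relative. The forecaster reasoned that the cost of the two broken bonds would be roughly repaid by the new bond and the finished ring, and that the transition state should therefore be central. Each breaking bond should be stretched past its normal length yet stay unbroken, and the H3-H1 distance should lie near the free molecule's value but above it.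

Each of these claims needs its own number, and the energy needs a convention before anything else. Unless the sentence names something else, read every energy as electronic energy at PBE0-D3(BJ)/def2-TZVP on geometries from B3LYP-D3(BJ)/def2-SVP in the gas phase and every barrier as measured from the reactant at its lowest located minimum. Does a surrounding continuum shift the height at all? Going from the gas phase to a conductor-like polarizable continuum model of acetonitrile at B3LYP-D3(BJ)/def2-SVP, in electronic energy, lowers the barrier, counted from the reactant at its lowest located minimum, by 1.2 kcal/mol. Going from the gas phase to a conductor-like polarizable continuum model of toluene at B3LYP-D3(BJ)/def2-SVP, in electronic energy, moves the barrier, counted from the reactant at its lowest located minimum, by 0.7 kcal/mol: the two values count as about the same. How firmly does the height stand when the method changes? Level after level on the same structures (the saddle point and the minima on both sides, from B3LYP-D3(BJ)/def2-SVP), the barrier in electronic energy above the reactant at its lowest located minimum in the gas phase reads 45.7 kcal/mol at B3LYP-D3(BJ)/def2-SVP, 46.5 kcal/mol at B3LYP-D3(BJ)/def2-TZVP, 44.7 kcal/mol at PBE0-D3(BJ)/def2-SVP, 49.0 kcal/mol at ωB97X-D/def2-SVP and 44.9 kcal/mol at PBE0-D3(BJ)/def2-TZVP. The blind forecast of 42.0 kcal/mol for the barrier in electronic energy above the reactant at its lowest located minimum at PBE0-D3(BJ)/def2-TZVP//B3LYP-D3(BJ)/def2-SVP in the gas phase came out 2.9 kcal/mol too low.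

Now the geometry of the saddle point, beginning with the pair of hydrogens. Free dihydrogen serves as the yardstick, with an H3-H1 distance of 0.76 Å at the product end of the path. The transition state holds an H3-H1 distance of 1.12 Å at the transition state. The forecast of 1.05 Å for H3-H1 came out 0.07 Å too short, which counts as a hit.

What about the bonds being given up? The path opens with an H3-C3 distance of 1.12 Å at the reactant end of the path and reaches an H3-C3 distance of 1.50 Å at the transition state. The forecast of 1.45 Å for H3-C3 came out 0.05 Å too short, which counts as a hit. The other side of the ring still has to be checked, and it opens with a C1-H1 distance of 1.12 Å at the reactant end of the path. H3-C3 at the transition state, 1.50 Å, and C1-H1, 1.50 Å, are about the same.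

Distances are one measure, and a second one is needed. Bond orders are Wiberg bond orders in the IAO basis and charges are IAO charges, at B3LYP-D3(BJ)/def2-SVP. What remains of the bonds that change hands? The saddle point shows H3-C3 with a bond order of 0.48 at the transition state and C1-H1 with a bond order of 0.48, beside H3-H1 with a bond order of 0.39. The ring carbons answer for themselves, with C3-C9 with a bond order of 1.21, C2-C1 with a bond order of 1.21 and C9-C2 with a bond order of 1.67. And the charge on a departing hydrogen? The calculation has H3 with a charge of 0.10 e at the reactant end of the path and H3 with a charge of -0.02 e at the transition state.

Set against its whole journey, where does each bond stand? H3-H1 stands at 39% of its change in bond order. H3-C3 stands at 47% of its change in bond order. C1-H1 stands at 48% of its change in bond order. At the transition state, C1-H1 and H3-C3 are about equally far along, and along the path C1-H1 and H3-C3 change together. On average the three forming and breaking bonds stand at 45% of their change in bond order at the transition state. One figure condenses the balance between the bonds, and the structure has a synchronicity of 0.94 at the transition state. How many stages does the path need? The path runs in one stage. The blind forecast that the transition state would be central holds: the transition state is central.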